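What sits on the reacting atoms of this azimine, and which bonds are new once acetylene has joined it? Good question, and the drawing alone answers it, so let us take it atom by atom: `CCOC(=O)[N-:1]/[N+:4](C)=[N:5]/C.[CH:6]#[CH:2]>>CCOC(=O)[N:1]1[N:4](C)[N:5](C)[CH:6]=[CH:2]1`. The step drawn here, read from left to right, is a 1,3-dipolar cycloaddition of an azimine to an alkyne.

The left side holds two molecules. The azimine is an open chain of three nitrogens. Its end atom N1 carries the formal negative charge and an ethoxycarbonyl group. The central atom N4 carries the formal positive charge and a methyl group. The other end atom, N5, carries a methyl group of its own and is joined to N4 by a double bond. Its partner is acetylene, where a triple bond joins C6 and C2 and each of these two carbons bears one hydrogen.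

The right side holds a single neutral molecule, a five-membered ring of three nitrogens and two carbons. Look at the two ends of the chain: N5-C6 forms, and N1-C2 forms. Now look at the multiple bonds of the left side: N5-N4 drops to a single bond, and C6-C2 drops to a double bond. Both formal charges are gone from the right side.

One set of geometries, optimised at B3LYP-D3(BJ)/def2-SVP, serves both levels; each reaction energy is taken between the separate, relaxed molecules of the two sides; the comparison is of electronic energies in the gas phase. From B3LYP/def2-SVP to B3LYP-D3(BJ)/def2-SVP this step's reaction energy goes from -61.2 kcal/mol to -66.5 kcal/mol: a shift of -5.3 kcal/mol. In this class, with 413 steps counted, the median shift is -8.1 kcal/mol and eight of ten fall between -9.8 kcal/mol and -6.8 kcal/mol; this step is among those counted and lies over that span. For a further step in this class, take 8.1 kcal/mol off its reaction energy at B3LYP/def2-SVP to estimate the one at B3LYP-D3(BJ)/def2-SVP, usually to within 1.7 kcal/mol, that span's farthest reach from its median; the margin is on the shift between the two levels alone, not on how accurate either level is. This step by the rule: -61.2 kcal/mol less 8.1 kcal/mol comes to -69.3 kcal/mol; the value computed at B3LYP-D3(BJ)/def2-SVP is -66.5 kcal/mol; the two values lie 2.8 kcal/mol apart, outside the margin.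

How often such an estimate holds was counted on some computed cases of the class; for further cases it may hold less often.

B3LYP-D3(BJ)/def2-SVP puts this step's reaction energy too low: on the same geometries ωB97M-V/def2-TZVP gives -64.3 kcal/mol.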